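Here is the step as drawn: `C[C:8]1=[CH:7][C:4](=O)[C@@H:6]1C1OCCO1>>C/[C:8]([CH:7]=[C:4]=O)=[CH:6]\C1OCCO1`. Only one bond has to break, C4-C6, the ring bond between the carbonyl carbon and the carbon that carries the five-membered ring with its two oxygens. No bond forms between atoms that start apart. The rest is a reshuffle along the same carbons: C4-C7 rises to a double bond, C8-C6 rises to a double bond, and C7-C8 drops to a single bond. The starting material is a four-membered carbon ring made of C4, C7, C8 and C6, and the product is an open chain. C8 keeps its methyl group, C6 keeps the ring with two oxygens, and C4 keeps its oxygen. Counting on the drawings, the reactant has two double bonds and the product has three.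

As drawn, from left to right, this step is an electrocyclic ring opening of a cyclobutenone to a vinylketene.

As someone who has to make and handle this compound, I have three questions. How high is the barrier? How much does that number differ from one level of theory to the next? And which end of the step lies lower in energy at each level?

The saddle point and the minima on both sides were optimised at B3LYP-D3(BJ)/def2-SVP, and every other level here is a single point on those geometries. The level is B3LYP-D3(BJ)/def2-SVP in the gas phase, the energies are given in electronic energy and a barrier is counted from the reactant at its lowest located minimum, unless something else is named. The geometry's own level puts before the reactant a barrier of 25.8 kcal/mol at B3LYP-D3(BJ)/def2-SVP in the gas phase, in electronic energy, above the reactant at its lowest located minimum. Between the two ends of the step, this calculation has a 2.0 kcal/mol reaction energy at B3LYP-D3(BJ)/def2-SVP in the gas phase, in electronic energy, between the reactant and the product, each at its lowest located minimum.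

The next level keeps the functional and changes the basis set. The single points there give a barrier of 23.9 kcal/mol at B3LYP-D3(BJ)/def2-TZVP//B3LYP-D3(BJ)/def2-SVP in the gas phase, in electronic energy, above the reactant at its lowest located minimum. Set against B3LYP-D3(BJ)/def2-SVP, B3LYP-D3(BJ)/def2-TZVP//B3LYP-D3(BJ)/def2-SVP lowers the barrier, counted from the reactant at its lowest located minimum, by 1.9 kcal/mol; both barriers are in electronic energy in the gas phase. For the two ends of the step, the same single points give a -2.2 kcal/mol reaction energy at B3LYP-D3(BJ)/def2-TZVP//B3LYP-D3(BJ)/def2-SVP in the gas phase, in electronic energy, between the reactant and the product, each at its lowest located minimum.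

The remaining level keeps that basis set and changes the functional. On the same geometries, the calculation comes to a barrier of 27.1 kcal/mol at M06-2X/def2-TZVP//B3LYP-D3(BJ)/def2-SVP in the gas phase, in electronic energy, above the reactant at its lowest located minimum. Set against B3LYP-D3(BJ)/def2-SVP, M06-2X/def2-TZVP//B3LYP-D3(BJ)/def2-SVP raises the barrier, counted from the reactant at its lowest located minimum, by 1.3 kcal/mol; both barriers are in electronic energy in the gas phase. For the two ends of the step, these single points give a 0.2 kcal/mol reaction energy at M06-2X/def2-TZVP//B3LYP-D3(BJ)/def2-SVP in the gas phase, in electronic energy, between the reactant and the product, each at its lowest located minimum.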